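`[H]/N=[C:4](/[NH:6][N:7]=O)[CH3:3]`

C3-N7 has to form, while C3-C4 and N6-N7 have to break, in this reaction: `[H]/N=[C:4](/[NH:6][N:7]=O)[CH3:3]>>O=[N:7][CH3:3].N=[C:4]=[NH:6]`. A class means here the same pattern of bonds that form, break or change their order, between the same elements; its members are steps of two public data sets, computed anew.

The starting molecule, `[H]/N=[C:4](\[CH3:3])[NH:6][N:7]=O`, is an amidine with a nitroso group on one of its nitrogens. Its central carbon, C4, bears three neighbours: the methyl carbon C3, a nitrogen held by a double bond and carrying one hydrogen, and N6. N6 carries one hydrogen of its own and links C4 to N7. N7 is the nitrogen of the nitroso group, and it holds its oxygen by a double bond. As drawn, the molecule is open-chain and no atom in it has a formal charge.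

One bond forms in this step and two break. C3-C4 breaks. N6-N7 breaks as well. C3-N7 forms, and N6-C4 rises to a double bond. The methyl group, with its three hydrogens, leaves C4 and takes up a new place on N7, while the nitroso nitrogen parts from N6. No hydrogen changes its atom in this step. At the saddle point the reacting atoms C3, C4, N6 and N7 form a ring of four atoms.

The single molecule gives two. Nitrosomethane, `[CH3:3][N:7]=O`, is one product: N7 now bears the methyl group and its oxygen. Carbodiimide, `N=[C:4]=[NH:6]`, is the other: C4 now bears a double bond to each of its two nitrogens, and it has no carbon neighbour.

Counted from the minimum at the reactant end of the path: electronic energies, gas phase, geometries from B3LYP-D3(BJ)/def2-SVP throughout. This step's barrier reads 79.3 kcal/mol at B3LYP/def2-SVP and 79.0 kcal/mol at B3LYP-D3(BJ)/def2-SVP, a move by -0.3 kcal/mol. Of its class 48 steps are computed alike: for them that move has a median of -0.7 kcal/mol, and eight of ten lie between -1.4 kcal/mol and 0.0 kcal/mol: this step lies inside that span. Add the class's median to a barrier at B3LYP/def2-SVP: in eight of ten or more of these steps the sum lay within 0.7 kcal/mol of the barrier at B3LYP-D3(BJ)/def2-SVP; on a next step of the class allow for as much. For this step the sum is 78.6 kcal/mol and the barrier at B3LYP-D3(BJ)/def2-SVP 79.0 kcal/mol: 0.4 kcal/mol apart, within the allowance; with nothing added the two barriers lie 0.3 kcal/mol apart; this step is itself among the 48 steps counted.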